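`Fc1ccc([N:4]=[N+:5]=[N-:1])cc1.COC[C:2]#[CH:7]>>COC[c:2]1[n:4](-c2ccc(F)cc2)[n:5][n:1][cH:7]1`

`Fc1ccc([N:4]=[N+:5]=[N-:1])cc1.C1CC1[C:2]#[CH:7]>>Fc1ccc(-[n:4]2[n:5][n:1][cH:7][c:2]2C2CC2)cc1`

One class holds both reactions shown: taken from left to right as drawn, either one is a 1,3-dipolar cycloaddition of an azide to an alkyne.

The single change between the two structures is one group: a methoxymethyl group in the methoxymethyl member, a cyclopropyl group in the cyclopropyl member. On the left-hand side of each reaction stand two molecules. One is the same in both members: a fluorophenyl azide, a chain of three nitrogens, N4, N5 and N1, with the fluorophenyl group on N4, a plus charge on N5 and a minus charge on N1. The other is a terminal alkyne with its triple bond between C2 and C7, a hydrogen on C7 and the changed group on C2. On the right-hand side of each reaction stands one molecule, a triazole, in which C2, N4, N5, N1 and C7 make a ring of five atoms. Two bonds are new there, N4-C2 and N1-C7, the same in both members. Gone as drawn are the triple bond between C2 and C7, the double bond between N4 and N5, and the charges on N5 and N1; each of these atom pairs is joined by a ring bond instead. The changed group stands on C2, one of the atoms whose bonds change, on both sides: on the alkyne carbon at the left, on the ring carbon next to N4 at the right. In the methoxymethyl member, a methylene carbon is the atom bonded to C2, and the oxygen is bonded to that methylene carbon; in the cyclopropyl member, a carbon of the three-membered ring is bonded to C2.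

What is compared throughout is the electronic reaction energy in the gas phase; both reaction energies are defined alike: the difference between the separate, relaxed molecules of the two sides, with the left-hand side subtracted; reactants and products keep the structures optimised at B3LYP-D3(BJ)/def2-SVP, at whichever level their energy is computed; two reaction energies within 1.0 kcal/mol of each other are too close to call; otherwise the more negative one is named as the lower.

At B3LYP-D3(BJ)/def2-SVP, -74.7 kcal/mol is computed as the reaction energy of the methoxymethyl member, -70.8 kcal/mol as that of the cyclopropyl member: a difference of 3.9 kcal/mol, and the methoxymethyl member lies lower.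

The methoxymethyl member's reaction energy at B3LYP-D3(BJ)/def2-TZVP amounts to -66.1 kcal/mol, the cyclopropyl member's to -63.4 kcal/mol; the difference comes to 2.7 kcal/mol, and the lower value belongs to the methoxymethyl member.

The difference, the cyclopropyl member's reaction energy less the methoxymethyl member's, is itself a reaction energy: that of a formal exchange, the cyclopropyl member's reaction run forwards and the methoxymethyl member's run backwards.

The methoxymethyl member's reaction energy shifts by +8.6 kcal/mol between B3LYP-D3(BJ)/def2-SVP and B3LYP-D3(BJ)/def2-TZVP; the cyclopropyl member's shifts by +7.4 kcal/mol; the difference between the two changes by 1.2 kcal/mol, from +3.9 kcal/mol to +2.7 kcal/mol.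

In this class, where 420 pairs of 327 reactions are counted, signs aside, the median is 8.3 kcal/mol for a reaction energy's shift and 0.5 kcal/mol for a difference's change, and 0.9 kcal/mol bounds the change in eight pairs out of ten; 264 pairs can be ranked at B3LYP-D3(BJ)/def2-SVP, and at B3LYP-D3(BJ)/def2-TZVP the ranking is unchanged in 236, reversed in none and lost, as too close, in 28; that count includes this pair.

For one more pair from the class, take the difference at B3LYP-D3(BJ)/def2-TZVP to be its value at B3LYP-D3(BJ)/def2-SVP: within 0.9 kcal/mol of that value eight times out of ten; in 236 of the 264 ranked pairs the lower member stays the same; for a single reaction energy the median shift is 8.3 kcal/mol, two times the difference's 0.5 kcal/mol or more; the counts compare one setting with the other and give no verdict on either level.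

Held against that rule, this pair's difference changes by 1.2 kcal/mol, outside the rule's 0.9 kcal/mol; at B3LYP-D3(BJ)/def2-SVP as at B3LYP-D3(BJ)/def2-TZVP, the lower reaction energy belongs to the methoxymethyl member.

How often such an estimate holds was counted on some computed cases of the class; for further cases it may hold less often.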